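Let us start with what you can read straight off the drawing. On the left stands `COc1cccc([C:6]#[CH:2])c1`: C6 carries a benzene ring with a methoxy group on it, and C2, at the open end of the triple bond, carries a single hydrogen. Next to it stands `C[S:7][OH:8]`: S7 carries a methyl group and O8, and O8 carries H8. Now put the two into the whole change: `COc1cccc([C:6]#[CH:2])c1.C[S:7][OH:8]>>COc1cccc([C:6](=[CH2:2])[S@@:7](C)=[O:8])c1`. As drawn, from left to right, this step is a syn addition of a sulfenic acid to an alkyne over five centres, giving the vinyl sulfoxide.

What has moved? In the product, C6 carries S7 beside the ring, C2 has become a methylene end with the former H8 on it, and S7 holds a methyl group, C6 and O8. Two bonds form, C2-H8 and C6-S7, and one breaks, O8-H8. You can see that H8 travels from O8 to C2. You will want to know three things: where the transition state lies, how high it stands, and how these bonds move against each other.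

Before any number, the conventions: energies are given in electronic energy at B3LYP-D3(BJ)/def2-SVP in the gas phase, unless something else is named, and a barrier is counted from the complex of the two partners. By bond order is meant the Wiberg bond order in the IAO basis. The path runs in one stage.

Follow the path from the reactant end, and look at H8 with its two partners C2 and O8, and at S7 with C6. At 25% of the stretch of the path in which the bonds change the electronic energy at B3LYP-D3(BJ)/def2-SVP in the gas phase is 11.0 kcal/mol above the complex of the two partners, with C2-H8 at 1.78 Å (bond order 0.11), C6-S7 at 2.65 Å (0.12), O8-H8 at 1.00 Å (0.75).

Where does the transition state lie? Judged by how far the bond changes have come, the transition state is early.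

How high is the climb? The barrier comes out as a 16.3 kcal/mol barrier at B3LYP-D3(BJ)/def2-SVP in the gas phase, in electronic energy, above the complex of the two partners. Beside it stands a 20.0 kcal/mol barrier at ωB97M-V/def2-TZVP//B3LYP-D3(BJ)/def2-SVP in the gas phase, in electronic energy, above the complex of the two partners.

Do O8-H8 and C2-H8 change together or one after the other? Along the path O8-H8 and C2-H8 change together. And how do those two compare at the transition state? O8-H8 and C2-H8 are about equally far along at the transition state. And C6-S7, by what point has it gone through the middle of its change? C6-S7 has made half of its change by 56% of the stretch of the path in which the bonds change.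

Now take H8 with C2 and O8 again, and S7 with C6. At 52% of the stretch of the path in which the bonds change the electronic energy at B3LYP-D3(BJ)/def2-SVP in the gas phase is 16.3 kcal/mol above the complex of the two partners, with C2-H8 at 1.45 Å (bond order 0.36), C6-S7 at 2.40 Å (0.35), O8-H8 at 1.16 Å (0.52). From the point at 52% of that stretch the energy has 33.2 kcal/mol yet to fall to the minimum at the product end of the path. The calculation gives a -16.9 kcal/mol reaction energy at B3LYP-D3(BJ)/def2-SVP in the gas phase, in electronic energy, between the minima at the two ends of the path. A basis as small as def2-SVP describes oxidised sulfur poorly. With the geometries unchanged, a better level, ωB97M-V/def2-TZVP, gives this step a reaction energy of -23.9 kcal/mol.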